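`C[Si:7](C)(C)[C@@H:2]1[CH:8]=[CH:5][CH:1]=[C:3]1OC(F)(F)F`

A: The trimethylsilyl group sits on C2, a saturated carbon of a five-membered ring. Next to it stands C3, which carries the trifluoromethoxy group and a double bond to C1. The step as drawn is `C[Si:7](C)(C)[C@@H:2]1[CH:8]=[CH:5][CH:1]=[C:3]1OC(F)(F)F>>C[Si:7](C)(C)[C@:3]1(OC(F)(F)F)[CH:2]=[CH:8][CH:5]=[CH:1]1`.

B: What changes?

A: Si7-C2 breaks and Si7-C3 forms. C2-C8 rises to a double bond and C1-C5 rises to a double bond, while C3-C1 drops to a single bond and C5-C8 drops to a single bond.

A: As drawn, from left to right, this step is a [1,5]-sigmatropic shift of a silyl group around a cyclopentadiene ring.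

B: What would one expect from the structures alone?

A: The forecaster reasoned that the long carbon-silicon bond should stretch readily, so the shift should be easy.

B: And the trifluoromethoxy group?

A: The forecaster thought that C3 would become quaternary and carry both groups, and that the oxygen would lose its conjugation with the diene. The forecaster expected the product to lie above the reactant, and it judged that the transition state should be raised for the same reasons.

B: How high is the saddle point, then?

A: What follows is electronic energy at ωB97M-V/def2-TZVP on geometries from B3LYP-D3(BJ)/def2-SVP in the gas phase wherever nothing else is named, with each barrier counted from the reactant at its lowest located minimum. The calculation finds a barrier of 18.1 kcal/mol in electronic energy above the reactant at its lowest located minimum at ωB97M-V/def2-TZVP//B3LYP-D3(BJ)/def2-SVP in the gas phase. The blind forecast of 17.0 kcal/mol for the barrier in electronic energy above the reactant at its lowest located minimum at ωB97M-V/def2-TZVP//B3LYP-D3(BJ)/def2-SVP in the gas phase was 1.1 kcal/mol too low, which counts as a hit.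

B: That is the bare electronic energy. What comes with zero-point energy?

A: That gives a barrier of 17.8 kcal/mol in electronic energy with zero-point energy above the reactant at its lowest located minimum at ωB97M-V/def2-TZVP//B3LYP-D3(BJ)/def2-SVP in the gas phase.

B: And enthalpy?

A: Here the step has a barrier of 17.3 kcal/mol in enthalpy above the reactant at its lowest located minimum at ωB97M-V/def2-TZVP//B3LYP-D3(BJ)/def2-SVP in the gas phase.

B: What is the free energy of activation, in one sentence?

A: It is the work needed to carry the reactant to the transition state at constant temperature and pressure, the quantity that enters the rate of the step. The harmonic treatment gives a barrier of 18.1 kcal/mol in free energy (harmonic, 1 atm) above the reactant at its lowest located minimum at ωB97M-V/def2-TZVP//B3LYP-D3(BJ)/def2-SVP in the gas phase. With the low modes treated after Grimme, the step shows a barrier of 18.2 kcal/mol in free energy (low modes after Grimme, 1 atm) above the reactant at its lowest located minimum at ωB97M-V/def2-TZVP//B3LYP-D3(BJ)/def2-SVP in the gas phase.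

B: And the standard state?

A: The harmonic treatment then gives a barrier of 18.1 kcal/mol in free energy (harmonic, 1 M) above the reactant at its lowest located minimum at ωB97M-V/def2-TZVP//B3LYP-D3(BJ)/def2-SVP in the gas phase. The Grimme treatment gives a barrier of 18.2 kcal/mol in free energy (low modes after Grimme, 1 M) above the reactant at its lowest located minimum at ωB97M-V/def2-TZVP//B3LYP-D3(BJ)/def2-SVP in the gas phase.

B: Where does the step lead?

A: The geometry method gives a reaction energy in electronic energy between the minima at the two ends of the path at B3LYP-D3(BJ)/def2-SVP in the gas phase that comes to 6.6 kcal/mol. The step has a reaction energy in electronic energy between the minima at the two ends of the path at ωB97M-V/def2-TZVP//B3LYP-D3(BJ)/def2-SVP in the gas phase that comes to 6.1 kcal/mol. The calculation also has a reaction energy in electronic energy between the separate, relaxed molecules of the two sides at ωB97M-V/def2-TZVP//B3LYP-D3(BJ)/def2-SVP in the gas phase that comes to 6.3 kcal/mol. The blind forecast of 4.0 kcal/mol for the reaction energy in electronic energy between the separate, relaxed molecules of the two sides at ωB97M-V/def2-TZVP//B3LYP-D3(BJ)/def2-SVP in the gas phase was 2.3 kcal/mol too low.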